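In `O=c1o[cH:4][cH:9][cH:8][cH:3]1.CCS[CH:2]=[CH2:5]>>CCS[C@H:2]1[C@H:4]2OC(=O)[C@H:3]([CH:8]=[CH:9]2)[CH2:5]1`, the ring carbon C4 stands next to the ring oxygen, C3 stands next to the carbonyl carbon, and C8 and C9 lie between them, while on the other partner C2 bears the ethylthio group and C5 is a methylene end. As drawn, from left to right, this step is a Diels-Alder reaction of a 2-pyrone with an alkene. The product is `CCS[C@@H:2]1[CH2:5][C@H:3]2[CH:8]=[CH:9][C@@H:4]1OC2=O`, in which the carbonyl carbon and the ring oxygen link C3 and C4. Two bonds form, C3-C5 and C4-C2, while C5-C2, C3-C8 and C9-C4 each drop to a single bond and C8-C9 rises to a double bond.

The forecaster reasoned that the delocalized ring would lose stabilization as C3 and C4 pyramidalize, and that this cost should push the barrier above that of a plain diene. The forecaster argued that the conjugated carbonyl should make the ring electron-poor. It expected the alkylthio group to donate into the double bond and the polarization of both partners to help. Sulfur was thought to lower the barrier a little relative to ethylene. The forecaster judged that the lost ring stabilization would outweigh that help. For the whole step, trading two pi bonds for two sigma bonds should pay off in energy. The forecaster expected the lost ring stabilization and the new bicyclic bridge to take back part of that gain.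

For what follows, energies are given in electronic energy at ωB97M-V/def2-TZVP//B3LYP-D3(BJ)/def2-SVP in the gas phase and a barrier is counted from the separated molecules, unless something else is named. For this step the calculation gives a barrier of 22.9 kcal/mol at ωB97M-V/def2-TZVP//B3LYP-D3(BJ)/def2-SVP in the gas phase, in electronic energy, above the separated molecules. The blind forecast of 27.0 kcal/mol for the barrier in electronic energy above the separated molecules at ωB97M-V/def2-TZVP//B3LYP-D3(BJ)/def2-SVP in the gas phase lies 4.1 kcal/mol over the calculated value.

Counting from the other zero yields a barrier of 29.6 kcal/mol at ωB97M-V/def2-TZVP//B3LYP-D3(BJ)/def2-SVP in the gas phase, in electronic energy, above the complex of the two partners. The complex is the minimum at the reactant end of the path. Counted from the complex of the two partners the barrier in electronic energy at B3LYP-D3(BJ)/def2-SVP in the gas phase is 9.0 kcal/mol higher than counted from the separated molecules. One caution: in a basis of this size each partner borrows the other's basis functions once the two are close, which lowers the complex and the transition state by a few kcal/mol against the separated molecules (basis-set superposition).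

The next question is the level of theory, with the geometries left as they are. With the saddle point and the minima on both sides kept as optimised at B3LYP-D3(BJ)/def2-SVP, the barrier in electronic energy above the separated molecules in the gas phase comes to 18.1 kcal/mol at B3LYP-D3(BJ)/def2-SVP, 18.9 kcal/mol at M06-2X/6-31G(d), 23.9 kcal/mol at ωB97X-D/6-311+G(d,p), 21.8 kcal/mol at ωB97X-D/def2-SVP and 22.9 kcal/mol at ωB97M-V/def2-TZVP. Taking the levels one at a time, with B3LYP-D3(BJ)/def2-SVP as the reference, M06-2X/6-31G(d)//B3LYP-D3(BJ)/def2-SVP moves the barrier, counted from the separated molecules, by no more than 0.8 kcal/mol, in electronic energy in the gas phase: the two values count as about the same. With B3LYP-D3(BJ)/def2-SVP as the reference, ωB97X-D/def2-SVP//B3LYP-D3(BJ)/def2-SVP gives a barrier, counted from the separated molecules, that is 3.7 kcal/mol higher, in electronic energy in the gas phase. With B3LYP-D3(BJ)/def2-SVP as the reference, ωB97X-D/6-311+G(d,p)//B3LYP-D3(BJ)/def2-SVP gives a barrier, counted from the separated molecules, that is 5.8 kcal/mol higher, in electronic energy in the gas phase.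

Now the step can be followed to its end. The path has a -20.8 kcal/mol reaction energy at ωB97M-V/def2-TZVP//B3LYP-D3(BJ)/def2-SVP in the gas phase, in electronic energy, between the minima at the two ends of the path. The geometry's own level gives a -14.9 kcal/mol reaction energy at B3LYP-D3(BJ)/def2-SVP in the gas phase, in electronic energy, between the minima at the two ends of the path. The calculation reaches a -27.6 kcal/mol reaction energy at ωB97M-V/def2-TZVP//B3LYP-D3(BJ)/def2-SVP in the gas phase, in electronic energy, between the separate, relaxed molecules of the two sides. On the energy of the whole step, the blind forecast of -22.0 kcal/mol for the reaction energy in electronic energy between the separate, relaxed molecules of the two sides at ωB97M-V/def2-TZVP//B3LYP-D3(BJ)/def2-SVP in the gas phase lies 5.6 kcal/mol over the calculated value.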